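`Fc1c(F)c(F)c([N:5]=[N+:9]=[N-:8])c(F)c1F.C[C:6]([N+](=O)[O-])=[CH2:7]`

Look at the ring of five atoms that the reacting atoms form at the saddle point: N5, N9, N8, C6 and C7. Where do these atoms come from? Three of them are the azide chain of `[N-:8]=[N+:9]=[N:5]c1c(F)c(F)c(F)c(F)c1F`: N5 carries the pentafluorophenyl group, N9 stands in the middle and N8 is the free end. The other two are the carbon-carbon double bond of `[CH2:7]=[C:6](C)[N+](=O)[O-]`: C6 carries the methyl group and the nitro group, and C7 is the methylene end.

Which bonds must change? N5-C7 forms, and N8-C6 forms. C7-C6 drops to a single bond, and so does N5-N9. You can read the result in `C[C@:6]1([N+](=O)[O-])[CH2:7][N:5](c2c(F)c(F)c(F)c(F)c2F)[N:9]=[N:8]1`, where the pentafluorophenyl group is still on N5 and the methyl and nitro groups are still on C6.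

The saddle point and the minima on both sides were optimised at B3LYP-D3(BJ)/def2-SVP, and every other level you meet here is a single point on those geometries. What does each of those levels do to the barrier of this step? In which direction does each shift go, and by how much? One convention comes before any number: barriers are counted from the separated molecules; unless something else is named they are given in electronic energy, in the gas phase, at B3LYP-D3(BJ)/def2-SVP.

Start by keeping the name of the method and taking a new basis set: in electronic energy in the gas phase, the change from B3LYP-D3(BJ)/def2-SVP to B3LYP-D3(BJ)/def2-TZVP//B3LYP-D3(BJ)/def2-SVP raises the barrier, counted from the separated molecules, by 3.9 kcal/mol. What about the next level? In electronic energy in the gas phase, the change from B3LYP-D3(BJ)/def2-SVP to M06-2X/def2-TZVP//B3LYP-D3(BJ)/def2-SVP raises the barrier, counted from the separated molecules, by 8.1 kcal/mol. And the last one? In electronic energy in the gas phase, the change from B3LYP-D3(BJ)/def2-SVP to ωB97X-D/def2-TZVP//B3LYP-D3(BJ)/def2-SVP raises the barrier, counted from the separated molecules, by 8.0 kcal/mol.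

Now you can take the barriers themselves, in the same order of levels, with the geometry's own level at the head: the barrier in electronic energy above the separated molecules in the gas phase, always with the saddle point and the minima on both sides as optimised at B3LYP-D3(BJ)/def2-SVP, comes to 10.8 kcal/mol at B3LYP-D3(BJ)/def2-SVP, 14.7 kcal/mol at B3LYP-D3(BJ)/def2-TZVP, 18.8 kcal/mol at M06-2X/def2-TZVP and 18.8 kcal/mol at ωB97X-D/def2-TZVP.

What about the two ends of the step, the relaxed molecules on each side? You start from a reaction energy of -25.2 kcal/mol in electronic energy between the separate, relaxed molecules of the two sides at B3LYP-D3(BJ)/def2-SVP in the gas phase. Next in line comes a reaction energy of -18.5 kcal/mol in electronic energy between the separate, relaxed molecules of the two sides at B3LYP-D3(BJ)/def2-TZVP//B3LYP-D3(BJ)/def2-SVP in the gas phase. Then you have a reaction energy of -24.0 kcal/mol in electronic energy between the separate, relaxed molecules of the two sides at M06-2X/def2-TZVP//B3LYP-D3(BJ)/def2-SVP in the gas phase. The list closes with a reaction energy of -25.2 kcal/mol in electronic energy between the separate, relaxed molecules of the two sides at ωB97X-D/def2-TZVP//B3LYP-D3(BJ)/def2-SVP in the gas phase.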